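Start with the groups that sit at the reacting atoms, and read them off the reaction as drawn: `COC(=O)[C:9](C)=[N+:3]=[N-:5].COC[N:8]=[CH2:6]>>COC[N:8]1[N:5]=[N:3][C@:9](C)(C(=O)OC)[CH2:6]1`.

As drawn, from left to right, this step is a 1,3-dipolar cycloaddition of a diazo compound to an imine.

What does the diazo compound carry? Its carbon, C9, bears a methyl group and a methyl ester group, and the carbonyl carbon of that ester is bonded directly to C9. C9 is also bonded to a chain of two nitrogens: N3 in the middle with a formal positive charge, and N5 at the end with a formal negative charge.

And the imine? Its double bond joins C6 to N8. C6 is a bare methylene end, carrying two hydrogens and no other group. N8 carries a methoxymethyl group: a methylene carbon on N8, then an ether oxygen, then a methyl group.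

Which bonds change? Two bonds form, and each joins an end of one molecule to an end of the other. C9-C6 forms, between the diazo carbon and the methylene end. N5-N8 forms, between the terminal nitrogen and the imine nitrogen. C9-N3 drops to a single bond, and C6-N8 drops to a single bond.

What do you have in the product? You have the ring N8, N5, N3, C9, C6, and the formal charges on N3 and N5 are gone. C9 now bears the methyl group, the ester group, N3 and C6, four different neighbours, and it is drawn as a stereocentre. N8 now bears N5, C6 and the methoxymethyl group.

Both barriers count from the separated molecules, at B3LYP-D3(BJ)/def2-SVP in the gas phase, with geometries and harmonic frequencies of that level; in this class two molecules meet at the saddle point. The energy that vibrations keep at absolute zero, the zero-point energy, differs between starting point and saddle point: that difference is added. 16.4 kcal/mol in electronic energy, 17.7 kcal/mol with zero-point energy: a correction of +1.3 kcal/mol. 54 reactions of the class are counted: their median correction is +1.7 kcal/mol, and four of five run from +1.2 kcal/mol to +2.1 kcal/mol. What to try on a further reaction of the class: add 1.7 kcal/mol, allow a margin of 0.5 kcal/mol; at least four cases in five stayed inside that. This reaction's own sum, 18.1 kcal/mol, misses the computed 17.7 kcal/mol by 0.4 kcal/mol: inside the margin.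

How often such an estimate holds was counted on some computed cases of the class; for further cases it may hold less often.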